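Note to self: start with the bonds to make and break, read straight off the drawing: `COC(=O)[C:1](/[CH:6]=[N:2]/COC(C)=O)=[N+:7]=[N-:9]>>COC(=O)[c:1]1[cH:6][n:2](COC(C)=O)[n:9][n:7]1`. N2-N9 forms, and the drawing has no bond that breaks. The step drawn here, read from left to right, is a ring closure of an alpha-diazoimine to a 1,2,3-triazole.

Now the atoms. C1 carries the ester group and is bonded to N7, the central atom of the diazo unit, with its formal positive charge. N9 is the terminal atom of that unit and carries the formal negative charge. C1 is also bonded to C6, which has one hydrogen and a double bond to the imine nitrogen N2. N2 bears the acetoxymethyl group. The atoms to join are therefore N2 and N9, the two ends of the chain.

The product is a five-membered ring with three adjacent nitrogens and no formal charges. Going round it: C1, C6, N2, N9, N7. The ester group stays on C1, and the acetoxymethyl group stays on N2. C6-C1 is drawn single in the reactant and gains double-bond character in the ring. N2-C6 and N7-N9 both end up as ring bonds too.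

Conventions for everything below: the level is B3LYP-D3(BJ)/def2-SVP in the gas phase and the energies are given in electronic energy, unless something else is named; a barrier is counted from the minimum at the reactant end of the path. Also, by bond order is meant the Wiberg bond order in the IAO basis. Along the path the bonds change in one stage. The bond to watch along the path is N2-N9.

Where does the transition state lie? The transition state lies at 45% of the stretch of the path in which the bonds change.

How long is N2-N9 at that point, and what is its bond order? 45% into the stretch of the path in which the bonds change, the electronic energy at B3LYP-D3(BJ)/def2-SVP in the gas phase stands at 9.3 kcal/mol above the minimum at the reactant end of the path; N2-N9 is 2.11 Å long (bond order 0.40).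

Is the transition state early or late by the amount of bond change? Judged by how far the bond change has come at the transition state, 30% (under 40% early, over 60% late), the transition state is early; the per cent of the stretch says where it lies on the way, which is another measure.

How high is the climb? The calculation gives a barrier of 9.3 kcal/mol in electronic energy above the minimum at the reactant end of the path at B3LYP-D3(BJ)/def2-SVP in the gas phase. Beside it stands a barrier of 11.3 kcal/mol in electronic energy above the minimum at the reactant end of the path at ωB97M-V/def2-TZVP//B3LYP-D3(BJ)/def2-SVP in the gas phase.

At what point of the stretch does N2-N9 reach the midpoint of its change? N2-N9 reaches half of its change at 65% of the stretch of the path in which the bonds change.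

Look at N2-N9 again: 99% into the stretch of the path in which the bonds change, the electronic energy at B3LYP-D3(BJ)/def2-SVP in the gas phase stands at 5.3 kcal/mol below the minimum at the reactant end of the path; N2-N9 is 1.44 Å long (bond order 1.13). The point at 99% of that stretch is not the path's end: its energy stands 7.4 kcal/mol above the minimum at the product end of the path. The step comes out with a -12.7 kcal/mol reaction energy in electronic energy between the minima at the two ends of the path at B3LYP-D3(BJ)/def2-SVP in the gas phase.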